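Let us put the step on the board and read the groups before anything else: `C[CH2:4][OH:3].COC[C:7](COC(C)=O)=[O:5]>>C[CH:4]=[O:3].COC[C@@H:7](COC(C)=O)[OH:5]`. On the left, C4 carries a methyl group, O3 and two hydrogens, one of them H4, and O3 carries H3. C7 is a ketone carbon, double-bonded to O5 and flanked by two methylene groups: one leads to a methoxy group, the other to the oxygen of an acetate ester. The step drawn here, read from left to right, is an uncatalysed transfer of two hydrogens from an alcohol to a carbonyl group. As drawn, H4-C7 and H3-O5 form, while H4-C4 and O3-H3 break. C4-O3 rises to a double bond and C7-O5 drops to a single bond.

Two questions go up beside the drawing. How high is the saddle point of this step, and how far does that number differ from one level to the next? The saddle point and the minima on both sides are optimised at B3LYP-D3(BJ)/def2-SVP, and every other level here is a single point on those geometries. Unless something else is named, an energy here is an electronic energy at B3LYP-D3(BJ)/def2-SVP in the gas phase and a barrier is counted from the separated molecules. The saddle point comes out with a 16.7 kcal/mol barrier in electronic energy above the separated molecules at B3LYP-D3(BJ)/def2-SVP in the gas phase. For the step as a whole we write down a reaction energy of -3.5 kcal/mol in electronic energy between the separate, relaxed molecules of the two sides at B3LYP-D3(BJ)/def2-SVP in the gas phase.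

Now we hold the geometries still and change only the basis set. What does the first single point say about the saddle point? It brings a 20.3 kcal/mol barrier in electronic energy above the separated molecules at B3LYP-D3(BJ)/6-31G(d)//B3LYP-D3(BJ)/def2-SVP in the gas phase. Beside that barrier we note a reaction energy of -3.2 kcal/mol in electronic energy between the separate, relaxed molecules of the two sides at B3LYP-D3(BJ)/6-31G(d)//B3LYP-D3(BJ)/def2-SVP in the gas phase. From B3LYP-D3(BJ)/def2-SVP to B3LYP-D3(BJ)/6-31G(d)//B3LYP-D3(BJ)/def2-SVP the barrier, counted from the separated molecules, rises by 3.6 kcal/mol; both barriers are in electronic energy in the gas phase.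

One more basis set remains on the board. How high is the saddle point there? The second single point brings a 23.5 kcal/mol barrier in electronic energy above the separated molecules at B3LYP-D3(BJ)/def2-TZVP//B3LYP-D3(BJ)/def2-SVP in the gas phase. For the whole step we write a reaction energy of -1.5 kcal/mol in electronic energy between the separate, relaxed molecules of the two sides at B3LYP-D3(BJ)/def2-TZVP//B3LYP-D3(BJ)/def2-SVP in the gas phase. From B3LYP-D3(BJ)/def2-SVP to B3LYP-D3(BJ)/def2-TZVP//B3LYP-D3(BJ)/def2-SVP the barrier, counted from the separated molecules, rises by 6.8 kcal/mol; both barriers are in electronic energy in the gas phase.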